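What happens to the atoms in `N#Cc1ccc([C:9]2=[C:6](C(F)(F)F)[CH2:8][N:3]=[N:2][CH2:5]2)cc1>>N#Cc1ccc([C:9]([C:6](C(F)(F)F)=[CH2:8])=[CH2:5])cc1.[N:3]#[N:2]`, and how far along its path does the saddle point of this step lie?

Start with the bonds: C8-N3 breaks and C5-N2 breaks, and these are the two bonds that are lost outright. No bond forms here between atoms that were unbonded in the reactant.

The step drawn here, read from left to right, is a retro-Diels-Alder loss of dinitrogen from a 3,6-dihydropyridazine to a diene.

Let us walk round the reactant atom by atom, with the drawing in front of us. It is a six-membered ring of four carbons and two nitrogens: C9, C6, C8, N3, N2, C5, and back to C9. C9 and C6 are joined by the carbon-carbon double bond of the ring, and N3 and N2 by its nitrogen-nitrogen double bond. C8 and C5 are methylene carbons, and each links the carbon-carbon double bond to one nitrogen: C8 stands between C6 and N3, and C5 stands between C9 and N2.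

Now for the bonds whose order changes. The two nitrogens leave as a molecule of their own, and N2-N3, a double bond in the ring, is the triple bond of dinitrogen in the product. C8-C6 rises to a double bond, C9-C5 rises to a double bond, and C6-C9 drops to a single bond. What remains of the ring is an open chain of four carbons, C8, C6, C9 and C5, with a methylene end at each terminus: the diene.

Next, the groups at these atoms. C6 bears a trifluoromethyl group. C9 bears a benzene ring, and that ring carries a cyano group at the position opposite its bond to C9. These two substituents stand on neighbouring atoms, the two inner carbons of the diene. C8 and C5 carry two hydrogens each, on both sides of the arrow. C8 therefore has the carbon with the trifluoromethyl group beside it, and C5 has the carbon with the benzene ring beside it. The nitrogens carry no substituent at all. None of the bonds inside the trifluoromethyl group, the benzene ring or the cyano group stands among those that change, and all three pass unaltered into the diene.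

Counted from the minimum at the reactant end of the path, the energies are electronic, at B3LYP-D3(BJ)/def2-SVP in the gas phase; how far a bond has come is measured by the share made of its change in Wiberg bond order from end to end of the path.

10.3 kcal/mol up to the saddle point, -31.9 kcal/mol from end to end of the path.

The saddle point in numbers: C8-N3 1.84 Å (bond order 0.57) and C5-N2 1.83 Å (bond order 0.58).

40%: so far, on the mean, the two breaking bonds have come at the saddle point; over 274 steps of the class, computed alike, the median is 38%, and the middle eight tenths run from 35% to 41%: this step lies at the upper edge of that span, within a point of its end.

Halved at the median of their reaction energies, -31.5 kcal/mol, these steps show a median of 38% at the saddle points of the more downhill half and of 39% in the other half: within a point of each other: in this class the two halves do not part; this step is of the more downhill half.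

Three classes, computed alike and ordered by their median reaction energies, each with that median and, behind it, the median of how far the bonds have come at its saddle points: this step's class, 274 steps: -31.5 kcal/mol, 38%; a 4 pi electrocyclic ring closure of a pentadienyl cation, 43 steps: -19.5 kcal/mol, 29%; a loss of dihydrogen from a cyclohexa-1,4-diene to an arene, 45 steps: -3.4 kcal/mol, 47%.

Within 3 points of the median of this step's class: there lie eight of ten or more of its steps, and so much a next step of the class has to allow for. With the geometries unchanged, a better level, ωB97M-V/def2-TZVP, gives this step a reaction energy of -37.5 kcal/mol. At ωB97M-V/def2-TZVP the median reaction energy for this step's class would be about -36 kcal/mol in place of -31.5 kcal/mol.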